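`Cc1cccc([C:3]#[N+:6][S-:2])c1.OC[C:9]#[CH:5]>>Cc1cccc(-[c:3]2[n:6][s:2][cH:5][c:9]2CO)c1`

`Cc1cccc([C:3]#[N+:6][S-:2])c1.C[C:9]#[CH:5]>>Cc1cccc(-[c:3]2[n:6][s:2][cH:5][c:9]2C)c1`

As drawn, from left to right, either reaction is a 1,3-dipolar cycloaddition of a nitrile sulfide to an alkyne.

The hydroxymethyl member and the methyl member start from the same nitrile sulfide, a chain of C3, N6 and S2. N6 carries the formal positive charge and S2 the formal negative charge. C3 bears a benzene ring with a methyl group meta to it. Each partner is a terminal alkyne, with C9 triple-bonded to C5 and a hydrogen on C5. The bond changes are also shared: the new bond C3-C9 forms and the new bond S2-C5 forms. Nothing breaks as drawn, and C3-N6 and C9-C5, each a triple bond in the starting drawing, remain as ring bonds. The one group that is changed sits on C9, an atom at one end of the new bond C3-C9. In the hydroxymethyl member the alkyne is propargyl alcohol, with a hydroxymethyl group on C9. In the methyl member it is propyne, with a methyl group on C9. Each product is an isothiazole, a five-membered ring of C3, N6, S2, C5 and C9. C3 bears the benzene ring, C5 keeps its hydrogen and C9 bears the changed group.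

All barriers here are electronic energies in the gas phase; both members' barriers are counted from the separated molecules; each structure is the one optimised at B3LYP-D3(BJ)/def2-SVP, whatever the level of its energy; two barriers that lie 1.0 kcal/mol or less apart count as too close to call.

At B3LYP-D3(BJ)/def2-SVP, the hydroxymethyl member has a barrier of 7.1 kcal/mol and the methyl member one of 10.1 kcal/mol: the two lie 3.0 kcal/mol apart, and the hydroxymethyl member has the lower barrier.

At ωB97M-V/def2-TZVP the calculation gives 10.7 kcal/mol for the hydroxymethyl member and 13.6 kcal/mol for the methyl member: the two lie 2.9 kcal/mol apart, and the hydroxymethyl member has the lower barrier.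

Going from B3LYP-D3(BJ)/def2-SVP to ωB97M-V/def2-TZVP, the barrier of the hydroxymethyl member moves by +3.6 kcal/mol, that of the methyl member by +3.5 kcal/mol; the methyl member's barrier less the hydroxymethyl member's makes a gap of +3.0 kcal/mol before the change and of +2.9 kcal/mol after, a move of 0.1 kcal/mol.

Taking the counted pairs of the class together, 312 pairs of 247 reactions, the same change of level moves a barrier by 3.8 kcal/mol in the median and a pair's gap by 0.3 kcal/mol, sizes without sign; eight of ten gaps move by 0.7 kcal/mol or less; the order that is called at B3LYP-D3(BJ)/def2-SVP, in 99 pairs, stands at ωB97M-V/def2-TZVP in 84, is turned round in none and is too close to call in 15; this pair is among those counted.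

For a further pair of this class, the gap at ωB97M-V/def2-TZVP is usually found within 0.7 kcal/mol of the gap at B3LYP-D3(BJ)/def2-SVP; the barriers themselves move at least twice as far: 3.8 kcal/mol in the median against 0.3 kcal/mol; what is counted is what the change of level does to a pair's gap, not the error of either level.

This pair's gap moves by 0.1 kcal/mol, within the allowance of 0.7 kcal/mol; the order of the two holds, with the hydroxymethyl member the lower at B3LYP-D3(BJ)/def2-SVP as at ωB97M-V/def2-TZVP.

How often such an estimate holds was counted on some computed cases of the class; for further cases it may hold less often.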